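`Fc1cccc([C:1]#[N+:3][N-:8][C:7](C2CC2)=[O:5])c1`

How close does O5 stand to C1 at the transition state of this step?

`Fc1cccc([C:1]#[N+:3][N-:8][C:7](C2CC2)=[O:5])c1>>Fc1cccc(-[c:1]2[o:5][c:7](C3CC3)[n:8][n:3]2)c1`

The step drawn here, read from left to right, is a ring closure of an N-acyl nitrile imine to a 1,3,4-oxadiazole.

What can be settled before any number arrives? Start with the drawing. On the left, C1 carries the fluorinated benzene ring and is triply bound to N3, which bears a formal plus charge. N8 bears the formal minus charge and links N3 to C7. C7 holds the cyclopropyl group and the carbonyl oxygen O5. N3 and N8 carry no further group. On the right, the chain of five atoms has become a five-membered ring.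

One new bond is drawn: C1-O5 forms. Three drawn changes come with it. C7-O5 drops to a single bond, N8-C7 rises to a double bond, and C1-N3 goes from triple to double. That leaves open how much of this has happened at the top of the path, and what it costs.

The optimised transition state has C1-O5 measuring 2.31 Å at the transition state, and the path ends with C1-O5 measuring 1.37 Å at the product end of the path. How much bonding does that gap hold? For all that concerns bonds and atoms here, bond orders are Wiberg bond orders in the IAO basis and charges are IAO charges, at B3LYP-D3(BJ)/def2-SVP. The new link shows a bond order of 0.21 for C1-O5 at the transition state; C1-O5 stands at 16% of its change in bond order.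

What of the bonds along the chain? They stand at a bond order of 1.18 for N8-C7, a bond order of 2.20 for C1-N3 and a bond order of 1.62 for C7-O5.

Does charge shift at the two atoms that meet? C1 carries a charge of 0.09 e on C1 at the reactant end of the path, then a charge of 0.18 e on C1 at the transition state. O5 carries a charge of -0.48 e on O5 at the reactant end of the path, then a charge of -0.46 e on O5 at the transition state.

Where between the two ends does this structure lie, and is anything hiding along the way? The transition state is early, and the path runs in one stage.

Only now comes the energy. The level is ωB97M-V/def2-TZVP//B3LYP-D3(BJ)/def2-SVP in the gas phase, the energies are given in electronic energy and a barrier is counted from the minimum at the reactant end of the path, unless something else is named. How high is the climb, and does it hang on one functional? Across the functionals tried, the barrier in electronic energy above the minimum at the reactant end of the path in the gas phase, always with the saddle point and the minima on both sides as optimised at B3LYP-D3(BJ)/def2-SVP, comes to 6.0 kcal/mol at B3LYP-D3(BJ)/def2-SVP, 6.4 kcal/mol at M06-2X/6-31G(d), 6.0 kcal/mol at PBE0-D3(BJ)/def2-TZVP, 6.5 kcal/mol at ωB97X-D/def2-TZVP and 4.7 kcal/mol at ωB97M-V/def2-TZVP.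

Where does the step end? The closure comes to rest at a reaction energy of -41.3 kcal/mol at ωB97M-V/def2-TZVP//B3LYP-D3(BJ)/def2-SVP in the gas phase, in electronic energy, between the minima at the two ends of the path.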